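Start with the bonds that form and break as a ketone meets a ruthenium pincer dihydride: `O=C1OC(c2ccccc2)=N[C@H]1C[C:3](c1ccc(Cl)cc1)=[O:6].[RuH2:1]<-1<-2(<-[P](CC[NH:5]2CC[P]1(C)C)(C)C)<-[C-]#[O+]>>O=C1OC(c2ccccc2)=N[C@H]1C[C@H:3](c1ccc(Cl)cc1)[O-:6].[RuH+:1]<-1<-2(<-[C-]#[O+])<-[P](C)(C)CC[NH:5]1CC[P]2(C)C`. By the drawing, C3-H1 forms while Ru1-H1 breaks. Energies and coordinates were taken from OrbMol v2, which is a neural network potential. In the starting complex Ru1 holds carbon monoxide and an amine pincer with two dimethylphosphino arms. Ru1 also carries a second hydride as well as H1, and N5, the amine nitrogen of the pincer, carries H5. An arrow in the drawing is a bond whose two electrons come from the ligand. The step is the shift of a hydride from a pincer complex of ruthenium to a carbonyl group, as far as the ion pair. The two drawn molecules form a single complex at the start. This is a single step of the cycle, from a complex taken as formed. On the ketone, C3 is the carbonyl carbon, bonded to O6, to a para-chlorophenyl ring and to a methylene that leads to a phenyl-bearing oxazolone ring.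

The forecaster had the structures, the type of step, the method and a remark on the start, but no number. The forecaster judged that the two hydrides stood opposite each other on the metal, which left H1 loose and basic, and it reasoned that the electron-rich phosphino arms and the amine kept the centre willing to give H1 up despite the pull of carbon monoxide. It expected the para-chloroaryl ring to steady the negative charge building on O6 a little, and it reasoned that H5 would hold O6 by a hydrogen bond from the starting form onward, tightening as that charge grew while N5-H5 stayed intact. The forecaster also allowed the oxazolone ring some minor electrostatic help. It therefore expected a low barrier with an early top, the cost coming partly from lost aryl conjugation with the carbonyl and partly from separating charge in the gas phase. At the top of the barrier it pictured Ru1-H1 stretched only a little and C3-H1 still long. For the final form it judged the separated cation and alkoxide costly, but it reasoned that their close contact, the strong tie from H5 to O6, the new C3-H1 bond and the donation from the remaining hydride into the vacant site paid back most of that, and it settled on a step slightly uphill.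

OrbMol v2 aims to copy ωB97M-V/def2-TZVPD; a small network trained at that level on like steps corrected the electronic energies. The electronic energies include no zero-point energy, and a hydrogen moves in this step. The scale is gas-phase electronic energy, from the first minimum. The hydride has to cross a barrier of 3.8 kcal/mol. Just one starting conformer and arrangement of the partners was followed. The forecast of 7.0 kcal/mol for the barrier was 3.2 kcal/mol too high. Where does the step land? The step ends 3.2 kcal/mol below its start. The guess for the end minus the start, 3.0 kcal/mol, proved 6.2 kcal/mol too high. The step ends at an ion pair, in which O6 is held by H5 on N5. The drawing omits it, but at the end H1 is still held by Ru1 as well.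

Where does H1 sit on its way across? C3-H1 is 1.72 Å at the top of the barrier. The forecast of 1.55 Å for C3-H1 in the transition structure lay 0.17 Å too short. Ru1-H1 is 1.76 Å at the top of the barrier. The guess of 1.87 Å for Ru1-H1 at the transition state proved 0.11 Å too long. At the top of the barrier the angle Ru1-H1-C3 comes to 141°. What holds O6 while the hydride travels? At the top of the barrier O6···H5 comes to 1.83 Å. N5-H5 is 1.03 Å at the top of the barrier. At the top of the barrier the angle N5-H5-O6 comes to 159°. And what of the carbonyl and the pincer? At the top of the barrier O6-C3 measures 1.24 Å. At the top of the barrier Ru1-N5 reads 2.18 Å. Bond lengths at the start and the end are left out, as too few were checked.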